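Let us put the two reactants side by side on the board: `C[C:8](=O)[NH:6][CH:2]=[C:5](C)C` for the methyl member and `C[C:5](C)=[CH:2][NH:6][C:8](N)=O` for the amino member. In each, the nitrogen N6 carries a hydrogen and sits between the carbonyl carbon C8 and the alkene carbon C2. C2 is doubly bonded to C5, and C5 bears two methyl groups. The products are `[H]/[N:6]=[CH:2]/[C:5](C)(C)[C:8](C)=O` and `[H]/[N:6]=[CH:2]/[C:5](C)(C)[C:8](N)=O`. Between the two drawings C8-C5 forms and N6-C8 breaks. N6-C2 rises to a double bond, and C5-C2 drops to a single bond. The reacting atoms N6, C2, C5 and C8 make a ring of four atoms at the transition state.

What do we change? Only the group on C8, methyl in one member and amino in the other. That group sits directly on an atom that gains one bond and gives up another, so we are as close to the reacting centre as a substituent can be.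

What would one say from the structures alone? The forecaster reasoned that a second nitrogen on C8 would feed a further lone pair into the same carbonyl group, and that this would stabilise the amino reactant. It reasoned that the transition state should have to give this stabilisation up, since C8 would be bent out of its planar arrangement while N6-C8 is stretched. The forecaster argued that the additional donor would also make C8 a poorer partner for C5. It thought that the amino group might support some positive character on C8, but it expected the cost in the reactant to weigh more. The acetyl group should therefore migrate with the lower barrier, and the forecaster expected a gap between the two barriers, for which it named a value.

Now we need energies, and the convention is this: barriers are counted from the reactant as the data set optimised it on its own; unless something else is named they are given in electronic energy, in the gas phase, at B3LYP-D3/TZVP. The energies are the RGD1 data set's own, at B3LYP-D3/TZVP; the set assigned each saddle point to its reaction with a trained classifier and reports no path followed from any of them at a DFT level; bond orders and charges are ours, at B3LYP-D3(BJ)/def2-SVP on the data set's geometries. On which member comes out below: the blind forecast that the methyl member would have the lower barrier holds: the barrier in electronic energy at B3LYP-D3/TZVP in the gas phase (above the reactant as the data set optimised it on its own) for the methyl member, 61.7 kcal/mol, is lower than that for the amino member, 70.0 kcal/mol. For the change from one group to the other, the calculation gives that the barrier in electronic energy at B3LYP-D3/TZVP in the gas phase (above the reactant as the data set optimised it on its own) of the amino member lies 8.3 kcal/mol above that of the methyl member. On the size of that gap: the blind forecast of 4.0 kcal/mol for the gap by which the methyl member would lie below the other, both barriers taken in electronic energy at B3LYP-D3/TZVP in the gas phase (above the reactant as the data set optimised it on its own), came out 4.3 kcal/mol too small.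

Next we look at each saddle point. A word on the quantities we use there: the bond orders are of Wiberg's kind, in the IAO basis and the charges are IAO charges, at B3LYP-D3(BJ)/def2-SVP on the data set's geometries. The changed group stands on C8. We ask about the charge on that atom, and the calculation gives that the charge on C8 at the transition state of the amino member, 0.46 e, is more positive than that at the transition state of the methyl member, 0.38 e. For the remaining descriptors of the four-membered ring, the two members are about the same in the mean share of their change in bond order that the two forming and breaking bonds have made, the charge on N6, the charge on C5 and the synchronicity, all at the transition state. What is left is the product side of the step, where the calculation finds that the reaction energy in electronic energy at B3LYP-D3/TZVP in the gas phase (between the molecules of the two sides, each as the data set optimised it on its own) for the methyl member, 16.7 kcal/mol, is higher than that for the amino member, 8.1 kcal/mol.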